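Notes to self on the allyl shift in `[CH2:4]=[CH:7][CH2:2][O:1][c:8]1[cH:13][cH:5][cH:10][cH:6][c:12]1CO`, going to `C=CC[C@]1(CO)C=CC=CC1=O`.

The forecaster reasoned that this should be a rearrangement in which the allyl group migrates from the ether oxygen to the neighbouring ring carbon. To pin down the atoms from the drawing: O1 sits on ring carbon C8 and carries the allyl chain C2, C7, C4. C12 is the ring carbon next to C8, and it bears the hydroxymethyl group. O1-C2 breaks and C12-C4 forms. In the product C8 and O1 are drawn as a carbonyl group, the allyl double bond is drawn between C2 and C7, and C12 has four carbon neighbours, which makes it a stereocentre. The labelled version for later reference is `OC[c:12]1[c:8]([O:1][CH2:2][CH:7]=[CH2:4])[cH:13][cH:5][cH:10][cH:6]1>>OC[C@:12]1([CH2:4][CH:7]=[CH2:2])[C:8](=[O:1])[CH:13]=[CH:5][CH:10]=[CH:6]1`.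

The forecaster argued that C12 has no hydrogen to give up afterwards, so the product would have to stay a cyclohexadienone. It reasoned that the stabilisation of the benzene ring would be spent and never won back, so the step should cost energy overall. The forecaster thought that this cost would push the saddle point somewhat beyond the middle of the path, yet its committed call on position was that the transition state would be central. For the two partial bonds the forecaster pictured O1-C2 stretched and C12-C4 still long but developing. It expected the breaking bond to be slightly the longer of the two, since the carbonyl group at C8 and the allyl fragment should be stabilised as the oxygen lets go.

On the barrier, the forecaster reasoned that the ring would have to give up its special stabilisation on the way to the saddle point, which should already make the climb costly. It thought that the boat arrangement of the six reacting atoms would add a surcharge over a chair, because of eclipsing. It also expected the making of a quaternary centre at C12, next to the hydroxymethyl group, to add a further bit.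

Now the calculation, geometry to begin with. The ring at the transition state has six members, O1, C8, C12, C4, C7 and C2, and its shape is a boat. The ring carbons C13, C5, C10 and C6 lie outside that ring but take part through their bond orders. For the new carbon-carbon bond the optimised saddle point has C12-C4 at 2.40 Å at the transition state, against C12-C4 at 1.58 Å at the product end of the path. The blind forecast of 2.20 Å for C12-C4 at the transition state was 0.20 Å too short. The ether bond starts with O1-C2 at 1.42 Å at the reactant end of the path, and the saddle point shows O1-C2 at 2.31 Å at the transition state. For this second distance, the forecast of 2.28 Å for O1-C2 was 0.03 Å too short, which counts as a hit.

Next question: how far has each bond come in electronic terms? One convention for this part: the charges are IAO charges and the bond orders are of Wiberg's kind, in the IAO basis. The two partial bonds carry a C12-C4 bond order of 0.27 at the transition state and an O1-C2 bond order of 0.22. Put as progress, C12-C4 stands at 29% of its change in bond order, while O1-C2 stands at 77% of its change in bond order. Accordingly O1-C2 is further along than C12-C4 at the transition state, and along the path O1-C2 changes before C12-C4. The calculation also reports a synchronicity of 0.54 at the transition state, and the path has a single stage. Around the six-membered ring of reacting atoms I find a C8-O1 bond order of 1.42 at the transition state and a C12-C8 bond order of 1.17. The allyl part has a C2-C7 bond order of 1.53 and a C7-C4 bond order of 1.45. Charges worth keeping: the oxygen goes from a charge of -0.34 e on O1 at the reactant end of the path to a charge of -0.47 e on O1 at the transition state. For the carbon it leaves, the pair is a charge of -0.04 e on C2 at the reactant end of the path and a charge of -0.17 e on C2 at the transition state. Averaged over both bonds, the two forming and breaking bonds have made 53% of their change in bond order on average. Where that places the saddle point on the path: the blind forecast that the transition state would be central holds: this is a central transition state.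

Energies come at the end. The convention: unless something else is named, an energy here is an electronic energy at B3LYP-D3(BJ)/def2-SVP in the gas phase, and a barrier is counted from the minimum at the reactant end of the path. Between the end points the computed path has a reaction energy of 12.7 kcal/mol in electronic energy between the minima at the two ends of the path at B3LYP-D3(BJ)/def2-SVP in the gas phase. The climb itself is a barrier in electronic energy above the minimum at the reactant end of the path at B3LYP-D3(BJ)/def2-SVP in the gas phase that comes to 34.2 kcal/mol. Against that number, the blind forecast of 37.0 kcal/mol for the barrier in electronic energy above the minimum at the reactant end of the path at B3LYP-D3(BJ)/def2-SVP in the gas phase was 2.8 kcal/mol too high. B3LYP-D3(BJ)/def2-SVP puts this step's barrier too low: on the same geometries ωB97M-V/def2-TZVP gives 43.0 kcal/mol.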